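Which bonds change when this molecule closes up, and what should I allow for on its barrier?

Read the groups off the reaction as drawn: `COC(=O)[C:3](/[CH:8]=[N:7]/CC(C)C)=[N+:1]=[N-:4]>>COC(=O)[c:3]1[cH:8][n:7](CC(C)C)[n:4][n:1]1`. As drawn, from left to right, this step is a ring closure of an alpha-diazoimine to a 1,2,3-triazole.

Begin at C3, which bears three things: the methyl ester group, the diazo group and C8. C3 has no hydrogen. Within the diazo group, N1 is the atom bonded to C3 and carries a formal positive charge. N4 is the end atom, carries a formal negative charge and is bonded to N1 alone. C8 bears one hydrogen and is double-bonded to N7. N7 bears the isobutyl group.

Now follow the atoms from one end to the other: N4, N1, C3, C8, N7. That is an open chain of five atoms, with N4 and N7 at its two ends, and in the reactant those ends share no bond. No atom of the isobutyl group or of the ester group takes part in a bond change. The step adds no atom and removes none, and reactant and product are isomers.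

One bond forms in this step: N7-N4, which joins the two ends of the chain. No bond breaks. C8-C3, a single bond in the reactant, gains double-bond character. N7-C8 drops to a single bond, and so does C3-N1. N1-N4 belongs to the diazo group in the reactant and is a ring bond in the product.

The product, `COC(=O)[c:3]1[cH:8][n:7](CC(C)C)[n:4][n:1]1`, holds a five-membered ring and carries no formal charges. N7 now bears the isobutyl group, C8 and N4, while C8 keeps its hydrogen and C3 keeps the ester group.

Both barriers are electronic energies in the gas phase, counted from the reactant at its lowest located minimum, on geometries from B3LYP-D3(BJ)/def2-SVP. This step's barrier is 11.8 kcal/mol at M06-2X/def2-TZVP and 9.4 kcal/mol at ωB97M-V/def2-TZVP: it moves by -2.4 kcal/mol. In its class, 71 steps computed alike, the same change comes to -2.4 kcal/mol in the median and to between -2.9 kcal/mol and -1.9 kcal/mol in eight of ten: this step lies inside that span. The barrier at M06-2X/def2-TZVP with the class's median added came within 0.5 kcal/mol of the barrier at ωB97M-V/def2-TZVP in eight of ten or more of these steps: allow for as much on a next step of the class. For this step too the sum came within the allowance: 9.4 kcal/mol, 0.0 kcal/mol from its barrier at ωB97M-V/def2-TZVP; without the median added the miss is 2.4 kcal/mol; this step is one of the 71 steps counted.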